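Which bonds have to be made and which have to change in the step `CC(C)(C)O[C:4](/[CH:6]=[CH:9]\[CH:1]=[CH:5]\C)=[C:8]=O>>CC(C)(C)O[C:4]1=[CH:6][CH:9]=[CH:1][C@@H:5](C)[C:8]1=O`, and what does the calculation give for it?

As drawn, from left to right, this step is a six-electron ring closure of a dienylketene to a cyclohexa-2,4-dienone.

C8-C5 forms, joining two atoms that stand apart in the reactant, and no bond breaks outright as drawn. C8-C4 drops to a single bond, as do C6-C9 and C1-C5, while C4-C6 and C9-C1 each rise to a double bond. The reactant is an open chain. Its ketene unit runs from C4 through C8 to the oxygen, with C8 doubly bonded on both sides, and the diene part runs from C4 through C6, C9 and C1 to C5. C4 carries the tert-butoxy group, and C5, the other end of the chain, carries a methyl group and one hydrogen. C6-C9 is drawn with C4 and C1 on the same side, and C1-C5 with C9 and the methyl group on opposite sides. The product is a cyclic ketone with a ring of six carbon atoms, in which C8 is the carbonyl carbon. The tert-butoxy group now stands on a ring double bond at C4, next to that carbonyl carbon. C5, doubly bonded in the reactant, is a stereocentre in the product, with four different substituents, and is drawn in one configuration.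

Throughout this class one molecule becomes another; geometries, harmonic frequencies and energies are all computed at B3LYP-D3(BJ)/def2-SVP in the gas phase; for both reaction energies the reactant side's energy is taken off the product side's: a difference between the reactant and the product, each at its lowest located minimum; each species counts as an ideal gas at 1 atm, 298.15 K. The electronic reaction energy of this step, -32.4 kcal/mol, becomes -28.2 kcal/mol in free energy: the correction amounts to +4.2 kcal/mol. This correction is made of +1.3 kcal/mol in zero-point energy and thermal enthalpy and +2.9 kcal/mol in the entropy term. Over all 14,077 computed steps in which one molecule becomes another, whatever their class, none larger than 26 non-hydrogen atoms, the median correction is 0.0 kcal/mol, four in five from -1.7 kcal/mol to +2.8 kcal/mol; where no class is known, nothing is added to the electronic reaction energy; keep a margin of 2.8 kcal/mol. The 127 steps counted for this class have their median correction at +3.4 kcal/mol, and four in five of the corrections lie between +2.6 kcal/mol and +4.3 kcal/mol; the step told here stands inside that range. Knowing the class sharpens the estimate: add 3.4 kcal/mol to the electronic reaction energy of a further step to reach the one in free energy, margin 0.9 kcal/mol (how far that range reaches from its median); a margin here is on the correction alone, not on the reaction energy's own accuracy. This step by the coarser rule: -32.4 kcal/mol unchanged, against -28.2 kcal/mol from the calculation, a gap of 4.2 kcal/mol, outside that rule's margin of 2.8 kcal/mol. With the class known, -32.4 kcal/mol plus 3.4 kcal/mol comes to -29.0 kcal/mol, which leaves 0.8 kcal/mol to the computed -28.2 kcal/mol, inside the class's margin of 0.9 kcal/mol; here the class's rule comes nearer.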